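As drawn, `c1ccc(-[c:8]2nc[cH:2][n:5][n:7]2)cc1.c1csc([C:6]#[CH:9])c1>>c1ccc(-[c:8]2nc[cH:2][cH:9][c:6]2-c2cccs2)cc1.[N:5]#[N:7]` carries a phenyl group on C8 and a hydrogen on C2 of the ring on the left. That ring is six-membered and holds three nitrogen atoms. C8 is bonded to N7, C2 is bonded to N5, and N5 and N7 are neighbours, so the nitrogen pair lies between the two ring carbons that react. In the alkyne on the right, C6 bears a thienyl group through the ring carbon next to sulfur, and C9 is the terminal carbon with its hydrogen. C8-C6 forms and C2-C9 forms, while C8-N7 breaks and N5-C2 breaks. This frees N5 and N7 as dinitrogen and closes a pyridine ring with the phenyl and thienyl groups on neighbouring atoms.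

The step drawn here, read from left to right, is a Diels-Alder reaction of a triazine or pyridazine with an alkyne in which dinitrogen leaves in the same kinetic step. From the saddle point the path followed at this level leads down to the aromatic ring and N2 and passes the bicyclic adduct's geometry without stopping at a minimum.

From the structures one would expect the three ring nitrogens to make the ring an electron-poor diene. The thienyl group should act as a donor and ease the step. The forecaster reasoned that the phenyl group would lower the acceptor level of the ring and help as well. It expected phenyl and thienyl to meet at the forming C8-C6 bond, and it thought this would add to the barrier. The alkyne's high energy and the thienyl donation should partly offset that cost. For the overall energy the forecaster reasoned that two weak carbon-nitrogen ring bonds and the alkyne triple bond would be exchanged for a new pyridine ring and the very strong triple bond of dinitrogen, and it expected the step to run downhill.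

Turning to numbers, what follows is electronic energy at ωB97M-V/def2-TZVP on geometries from B3LYP-D3(BJ)/def2-SVP in the gas phase wherever nothing else is named, with each barrier counted from the separated molecules. The saddle point stands at a barrier of 23.6 kcal/mol in electronic energy above the separated molecules at ωB97M-V/def2-TZVP//B3LYP-D3(BJ)/def2-SVP in the gas phase. The blind forecast of 27.0 kcal/mol for the barrier in electronic energy above the separated molecules at ωB97M-V/def2-TZVP//B3LYP-D3(BJ)/def2-SVP in the gas phase came out 3.4 kcal/mol too high.

A barrier needs a zero, and this step offers two. The separated molecules supply one of them, and the minimum at the reactant end of the path supplies the other. From this second zero, the same saddle point carries a barrier of 30.8 kcal/mol in electronic energy above the complex of the two partners at ωB97M-V/def2-TZVP//B3LYP-D3(BJ)/def2-SVP in the gas phase.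

Next comes the level of theory, on unchanged geometries. The barrier in electronic energy above the separated molecules in the gas phase, always with the saddle point and the minima on both sides as optimised at B3LYP-D3(BJ)/def2-SVP, comes to 13.9 kcal/mol at B3LYP-D3(BJ)/def2-SVP, 19.8 kcal/mol at M06-2X/6-31G(d), 12.0 kcal/mol at PBE0-D3(BJ)/def2-SVP and 23.6 kcal/mol at ωB97M-V/def2-TZVP. Taken one at a time, going from B3LYP-D3(BJ)/def2-SVP to M06-2X/6-31G(d)//B3LYP-D3(BJ)/def2-SVP, in electronic energy in the gas phase, raises the barrier, counted from the separated molecules, by 5.9 kcal/mol. Going from B3LYP-D3(BJ)/def2-SVP to PBE0-D3(BJ)/def2-SVP//B3LYP-D3(BJ)/def2-SVP, in electronic energy in the gas phase, lowers the barrier, counted from the separated molecules, by 1.9 kcal/mol.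

What remains is where the step leads. The path closes with a -92.1 kcal/mol reaction energy in electronic energy between the minima at the two ends of the path at ωB97M-V/def2-TZVP//B3LYP-D3(BJ)/def2-SVP in the gas phase. It also carries a -86.8 kcal/mol reaction energy in electronic energy between the minima at the two ends of the path at B3LYP-D3(BJ)/def2-SVP in the gas phase. The step shows a -97.0 kcal/mol reaction energy in electronic energy between the separate, relaxed molecules of the two sides at ωB97M-V/def2-TZVP//B3LYP-D3(BJ)/def2-SVP in the gas phase. The blind forecast of -75.0 kcal/mol for the reaction energy in electronic energy between the separate, relaxed molecules of the two sides at ωB97M-V/def2-TZVP//B3LYP-D3(BJ)/def2-SVP in the gas phase came out 22.0 kcal/mol too high.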